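Which bonds have to be made and broken in `C[C:1]#[N+:2][CH2-:7].O=C/[CH:5]=[CH:4]/C(F)(F)F>>C[C:1]1=[N:2][CH2:7][C@H:4](C(F)(F)F)[C@H:5]1C=O`, and what does the calculation say about the barrier of this step?

The step drawn here, read from left to right, is a 1,3-dipolar cycloaddition of a nitrile ylide to an alkene.

Two bonds have to be made, C1-C5 and C7-C4, and each joins a carbon of one molecule to a carbon of the other. Nothing drawn breaks outright; in the alkene, C5-C4 drops to a single bond.

Now take the two molecules in turn. The nitrile ylide `[CH2-:7][N+:2]#[C:1]C` has a reacting chain that runs from C7 through N2 to C1. C7 is a methylene end with two hydrogens and the formal negative charge. N2 carries the formal positive charge and is joined to C1 by a triple bond. Beyond that triple bond, C1 bears a methyl group.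

The partner `O=C/[CH:5]=[CH:4]/C(F)(F)F` is an unsaturated aldehyde whose two alkene carbons are the reacting atoms. C5 bears the formyl group and one hydrogen, and C4 bears the trifluoromethyl group and one hydrogen. As drawn, these two groups stand trans across the double bond.

The pairing as drawn joins C1, the carbon with the methyl group, to C5, the carbon with the formyl group. It joins C7, the methylene end, to C4, the carbon with the trifluoromethyl group.

In the product `C[C:1]1=[N:2][CH2:7][C@H:4](C(F)(F)F)[C@H:5]1C=O`, a five-membered ring of C1, N2, C7, C4 and C5 is new. The formal charges are gone, the ring holds one double bond, from C1 to the nitrogen, and C4 and C5 are stereocentres.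

On geometries from B3LYP-D3(BJ)/def2-SVP throughout: electronic energies in the gas phase, with barriers from the complex of the two partners. At B3LYP-D3(BJ)/def2-SVP the saddle point lies 9.5 kcal/mol below the separated molecules and above the complex to which they first bind, 10.3 kcal/mol below them: the barriers here count from that complex. One caution: in a basis of this size each partner borrows the other's basis functions once the two are close, which lowers the complex and the transition state by a few kcal/mol against the separated molecules (basis-set superposition). From B3LYP-D3(BJ)/def2-SVP to B3LYP-D3(BJ)/def2-TZVP this step's barrier goes from 0.8 kcal/mol to 1.0 kcal/mol: by +0.2 kcal/mol. Over 193 steps of the class, computed alike, that change has a median of +0.3 kcal/mol; its middle eight tenths run from -0.3 kcal/mol to +0.7 kcal/mol: this step lies inside that span. The class's median move, +0.3 kcal/mol, is small: what counts on a next step of this class computed alike is the allowance: the barrier at B3LYP-D3(BJ)/def2-SVP with the median added came within 0.6 kcal/mol of the barrier at B3LYP-D3(BJ)/def2-TZVP in eight of ten or more of these steps. On this step itself 0.8 kcal/mol with the median added gives 1.1 kcal/mol, 0.1 kcal/mol from the 1.0 kcal/mol at B3LYP-D3(BJ)/def2-TZVP: within that allowance; without the median added the miss is 0.2 kcal/mol; this step is itself among the 193 steps counted.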